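`COC(=O)[CH-:7][S@@+:8](C)[CH2:1][C:5](c1ccoc1)=[CH2:3]`

Let us put one change on the board: the group on C5. One member carries a 3-furyl group there, the other a methoxy group, and the rest of the two molecules is identical. We write the 3-furyl member as a reaction: `COC(=O)[CH-:7][S@@+:8](C)[CH2:1][C:5](c1ccoc1)=[CH2:3]>>COC(=O)[C@@H:7]([CH2:3][C:5](c1ccoc1)=[CH2:1])[S:8]C`. Its methoxy partner starts from `[CH2:3]=[C:5]([CH2:1][S@+:8](C)[CH-:7]C(=O)OC)OC`. Reading the drawing, S8 carries the formal positive charge, and C7, bonded to it, carries the formal negative charge along with the ester group. C3-C7 forms and C1-S8 breaks in the same step, while C5-C1 rises to a double bond and C3-C5 drops to a single bond. C5 belongs to neither the forming nor the breaking bond, yet it is bonded to both C1 and C3, so the group stands on the atom next to both reacting carbons.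

What does a change at this position do to the barrier? What does it do to each of the two bonds at the transition state? And where does the step end?

For the energies, barriers are counted from the reactant at its lowest located minimum; unless something else is named they are given in electronic energy, in the gas phase, at ωB97M-V/def2-TZVP//B3LYP-D3(BJ)/def2-SVP. With the group on C5 as the one variable, going from the methoxy member to the 3-furyl member lowers the barrier in electronic energy above the reactant at its lowest located minimum at ωB97M-V/def2-TZVP//B3LYP-D3(BJ)/def2-SVP in the gas phase by 2.8 kcal/mol, from 19.4 kcal/mol to 16.6 kcal/mol.

Now we go to the two transition states and set them side by side. For the bonds, bond orders are Wiberg bond orders in the IAO basis, at B3LYP-D3(BJ)/def2-SVP. We begin at C1, where sulfur has to leave. How far has C1-S8 come? The share of its change in bond order that C1-S8 has made at the transition state of the methoxy member, 50%, is larger than that at the transition state of the 3-furyl member, 36%. Then the forming bond: how far has C3-C7 come? The share of its change in bond order that C3-C7 has made at the transition state of the methoxy member, 17%, and that at the transition state of the 3-furyl member, 15%, are about the same. Inside each member we now hold these two bonds against each other: C1-S8 is further along than C3-C7 at the transition state of the methoxy member, and at the transition state of the 3-furyl member, C1-S8 is further along than C3-C7. Taking both bonds at once, the mean share of their change in bond order that the two forming and breaking bonds have made at the transition state of the 3-furyl member, 25%, is smaller than that at the transition state of the methoxy member, 33%. How evenly do the two bonds change? The synchronicity at the transition state of the 3-furyl member, 0.58, is larger than that at the transition state of the methoxy member, 0.50. We also mark the place of the saddle point on the path: the transition state is early in both members.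

Then the product end of the path, where S8 sits on C7 as a neutral sulfur and C1 is a terminal methylene. Here the reaction energy in electronic energy between the reactant and the product, each at its lowest located minimum at ωB97M-V/def2-TZVP//B3LYP-D3(BJ)/def2-SVP in the gas phase for the methoxy member, -35.6 kcal/mol, is lower than that for the 3-furyl member, -34.1 kcal/mol.

Does the barrier go with the share of its change that C1-S8 has made at the transition state?

In this pair the lower barrier in electronic energy above the reactant at its lowest located minimum at ωB97M-V/def2-TZVP//B3LYP-D3(BJ)/def2-SVP in the gas phase goes with the smaller share of its change in bond order that C1-S8 has made at the transition state.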